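Read from the structures, the groups around the reacting atoms are plain in `O1CC([CH2:2])(c2ccc(OC[C@@H]3COc4c(cc(cc4)Cl)O3)cc2)C1.COC([CH:6]=[CH2:8])=O>>c1c2c(OC[C@@H](COc3ccc(C4([CH2:2][CH2:8][CH:6]C(=O)OC)COC4)cc3)O2)ccc1Cl`. In the substrate, C2 is a methylene carbon bearing the unpaired electron. It is attached to a quaternary ring carbon that also carries the aryl group. That ring has four members, one of them oxygen. In the methyl acrylate, C6 carries the ester group and C8 is the unsubstituted terminal carbon of the alkene. C2-C8 forms and C8-C6 falls to a single bond, and in the product the unpaired electron sits on C6.

What happens here is an attack of a carbon radical on an alkene that carries an acceptor group.

The forecaster reasoned that a strong sigma bond would replace a pi bond, and that the ester group would stabilise the unpaired electron. From this one would expect a clearly exothermic step and an early transition state, with C2 well away from C8. The forecaster argued that a localised, nucleophilic primary radical should suit the electron-poor alkene, and that polar charge transfer should lower the barrier. It expected the neighbouring quaternary centre to add some cost. The forecaster reasoned that the partners in contact would lose some stabilisation on approach, and that this should raise the barrier somewhat.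

The neural network potential OrbMol v2 produced both geometries and energies. In what follows, energies are gas-phase electronic energy, counted from the partners' complex.

The alkene of the reactants shows a C8-C6 separation of 1.32 Å at the start of the path. The optimised transition state has C8-C6 at 1.35 Å in the transition structure and C2-C8 measuring 2.33 Å at the saddle point. The product has C8-C6 at 1.49 Å at the path's product end and C2-C8 measuring 1.54 Å at the path's product end. On the forming bond, the blind guess of 2.30 Å for C2-C8 in the transition structure ended up 0.03 Å too short.

How high is the climb? The calculation returns a 6.1 kcal/mol barrier for this step. The blind guess of 8.0 kcal/mol for the barrier proved 1.9 kcal/mol too high. For the whole step, the computed balance is a -28.6 kcal/mol reaction energy between the two end minima. The start is one located arrangement of the partners, in one conformer, which need not be the lowest. The potential approximates ωB97M-V in def2-TZVPD.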